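In `[CH:7]#[N+:9][NH-:4].CCOC(=O)/[CH:3]=[CH:1]/C>>CCOC(=O)[C@@H:3]1[NH:4][N:9]=[CH:7][C@H:1]1C`, the bonds to be made are C7-C1 and N4-C3, and none is broken. The step drawn here, read from left to right, is a 1,3-dipolar cycloaddition of a nitrile imine to an alkene.

What does the first molecule bring? In `[CH:7]#[N+:9][NH-:4]`, C7 bears one hydrogen and a triple bond to N9. N9 carries a formal positive charge and a single bond to N4. N4 carries a formal negative charge and one hydrogen. This makes a chain of three heavy atoms, and its two ends, C7 and N4, are the atoms that take up new bonds.

What does the second molecule bring? In `CCOC(=O)/[CH:3]=[CH:1]/C`, the ethyl ester of crotonic acid, C3 and C1 share a double bond, with the ester group and the methyl group drawn trans across it. C3 bears one hydrogen and the ester group, attached through its carbonyl carbon. C1 bears one hydrogen and the methyl group.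

Which atom meets which? C7 meets C1, the carbon with the methyl group, and N4 meets C3, the carbon with the ester group. At the saddle point the reacting atoms C7, N9, N4, C3 and C1 form a ring of five atoms, and the ester carbonyl group there is s-cis to the reacting C1-C3 double bond.

What happens to the bonds already present? C7-N9 drops to a double bond. C1-C3 drops to a single bond. N9-N4 is drawn as a single bond on both sides of the reaction. The ester group and the methyl group have no bond among the changes, and no hydrogen passes from one atom to another.

What is new in the product? `CCOC(=O)[C@@H:3]1[NH:4][N:9]=[CH:7][C@H:1]1C` has a five-membered ring of three carbons and two nitrogens, and the formal charges are gone. C3 and C1 are now drawn as stereocentres, and N4 keeps its hydrogen.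

In this class two molecules meet at the saddle point; level, geometries and harmonic frequencies: B3LYP-D3(BJ)/def2-SVP; ideal gases, 298.15 K, 1 atm each; barriers count from the separated molecules. Added here are the changes in zero-point energy and thermal enthalpy and the entropy term, which is minus the temperature times the change in entropy. This reaction's barrier: 2.3 kcal/mol in electronic energy, 15.3 kcal/mol in free energy; the correction is +13.0 kcal/mol. By itself the entropy term is +12.2 kcal/mol: two molecules that moved freely are one unit at the saddle point, and that motion is now vibration. 176 reactions counted for the class: a median correction of +13.2 kcal/mol, four in five between +12.5 kcal/mol and +14.3 kcal/mol; here it lies inside that range. For a further reaction of the class: its electronic barrier plus 13.2 kcal/mol, margin 1.1 kcal/mol: enough in at least four of five counted reactions. 2.3 kcal/mol plus 13.2 kcal/mol makes 15.5 kcal/mol; computed: 15.3 kcal/mol; the gap, 0.2 kcal/mol, lies inside the margin.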